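I look at the dipole: `CC/[CH:9]=[N+:1](/C)[O-:4]`. C9 carries an ethyl group and one hydrogen. N1 carries a methyl group and the formal positive charge. O4 sits on N1 with the formal negative charge. That part is the same in all four members.

Now the alkene of the first member: `C[Se][CH:3]=[CH2:8]`. C8 is a bare methylene end. C3 carries the methylseleno group. Written out, the step is `CC/[CH:9]=[N+:1](/C)[O-:4].C[Se][CH:3]=[CH2:8]>>CC[C@@H:9]1[N:1](C)[O:4][C@H:3]([Se]C)[CH2:8]1`.

I fix what must change. Two bonds form, C9-C8 and O4-C3. C9-N1 drops to a single bond. C8-C3 drops to a single bond. A ring of five atoms closes, running C9, N1, O4, C3, C8.

Only the group on C3 varies. C8 keeps its two hydrogens in every member. The other three alkenes are `FC(F)(F)[CH:3]=[CH2:8]`, `C[CH:3]=[CH2:8]` and `O=C(C(F)(F)F)[CH:3]=[CH2:8]`. They carry the trifluoromethyl, the methyl and the trifluoroacetyl group, in that order.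

I sort the groups by the atom bound to C3. It is selenium in the methylseleno group. It is carbon in the other three. That carbon bears three fluorines in the trifluoromethyl group and three hydrogens in the methyl group. In the trifluoroacetyl group it is a carbonyl carbon, and the fluorinated carbon is bonded to it. Only that group puts a second double bond right beside C8-C3.

What would the structures lead one to rank? The forecaster reasoned that the dipole would respond most strongly to a lowered empty orbital on the alkene. It reasoned that the trifluoroacetyl group would pull that orbital far down through its carbonyl, so this member should have the lowest barrier. The forecaster judged that the methylseleno member would take second place, because its lone pairs should stabilize charge of either sign at C3 and should raise the alkene's filled orbital; it was mistaken to credit the lone pairs for negative charge, which selenium stabilizes through its polarizability and σ* acceptance. The forecaster thought that the trifluoromethyl group would lower the empty orbital by induction alone, without conjugation. It thought that this member would have a barrier above the methylseleno member and below the methyl member. The forecaster expected that the methyl group would raise the filled orbital only slightly and stabilize no charge (a mistake, since a methyl group does stabilize an adjacent positive charge), so the methyl member should have the highest barrier.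

Now the barriers. The setting, unless another is named: electronic energy, ωB97M-V/def2-TZVP//B3LYP-D3(BJ)/def2-SVP, the gas phase, with a barrier measured from the separated molecules. The members are compared by their exo transition states, and the endo ones are left out. The blind forecast that the barriers would rise in the order the trifluoroacetyl member, the methylseleno member, the trifluoromethyl member and the methyl member holds as far as the calculation tells them apart: in rising order of the barrier in electronic energy above the separated molecules at ωB97M-V/def2-TZVP//B3LYP-D3(BJ)/def2-SVP in the gas phase: the trifluoroacetyl member, 7.3 kcal/mol; the trifluoromethyl member, 11.7 kcal/mol, and the methylseleno member, 12.4 kcal/mol, about the same; the methyl member, 13.5 kcal/mol. The calculation spans a range of 6.2 kcal/mol between the lowest and the highest value of the barrier in electronic energy above the separated molecules at ωB97M-V/def2-TZVP//B3LYP-D3(BJ)/def2-SVP in the gas phase in the series.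

I go on to the energy of the whole step, partner by partner. The calculation yields a reaction energy for the methylseleno member of -33.2 kcal/mol in electronic energy between the separate, relaxed molecules of the two sides at ωB97M-V/def2-TZVP//B3LYP-D3(BJ)/def2-SVP in the gas phase. Beside it stands a reaction energy for the trifluoromethyl member of -34.3 kcal/mol in electronic energy between the separate, relaxed molecules of the two sides at ωB97M-V/def2-TZVP//B3LYP-D3(BJ)/def2-SVP in the gas phase. Then comes a reaction energy for the methyl member of -34.0 kcal/mol in electronic energy between the separate, relaxed molecules of the two sides at ωB97M-V/def2-TZVP//B3LYP-D3(BJ)/def2-SVP in the gas phase. The fourth partner brings a reaction energy for the trifluoroacetyl member of -30.0 kcal/mol in electronic energy between the separate, relaxed molecules of the two sides at ωB97M-V/def2-TZVP//B3LYP-D3(BJ)/def2-SVP in the gas phase.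

I move inside the transition states. I pin down my terms for what comes: the charges are IAO charges and the bond orders are of Wiberg's kind, in the IAO basis, at B3LYP-D3(BJ)/def2-SVP. The transition state is early in all four members.

I start with the new carbon-carbon contact. In rising order of the length of C9-C8 at the transition state: the trifluoroacetyl member, 2.02 Å; the methylseleno member, 2.09 Å; the trifluoromethyl member, 2.15 Å, and the methyl member, 2.17 Å, about the same. Does the barrier go along with that distance?

Among the four members, in every pair that differs in both, the lower barrier in electronic energy above the separated molecules at ωB97M-V/def2-TZVP//B3LYP-D3(BJ)/def2-SVP in the gas phase goes with the shorter C9-C8 distance at the transition state; in one further pair the barrier differs though that distance does not.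

Now the bond order of C9-C8. C9-C8 has covered 45% of the way to its product bond order at the transition state of the methylseleno member, and C9-C8 has covered 41% of the way to its product bond order at the transition state of the trifluoromethyl member. Then C9-C8 has covered 41% of the way to its product bond order at the transition state of the methyl member, and C9-C8 has covered 49% of the way to its product bond order at the transition state of the trifluoroacetyl member.

I take the carbon-oxygen bond in the same way. In rising order of the share of its change in bond order that O4-C3 has made at the transition state: the trifluoroacetyl member, 24%; the methylseleno member, 32%, and the trifluoromethyl member, 33%, and the methyl member, 34%, about the same. The trifluoroacetyl member has the widest gap in progress between the new bonds: at the transition state of the trifluoroacetyl member, C9-C8 is further along than O4-C3.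

I read the charges atom by atom, starting at the oxygen. In rising order of the charge on O4 at the transition state: the methylseleno member, -0.47 e, and the methyl member, -0.46 e, about the same; the trifluoromethyl member, -0.42 e, and the trifluoroacetyl member, -0.40 e, about the same. I step over to the methylene end. In rising order of the charge on C8 at the transition state: the methyl member, -0.33 e, and the methylseleno member, -0.32 e, and the trifluoromethyl member, -0.31 e, about the same; the trifluoroacetyl member, -0.26 e. The carbon that carries the varied group comes next. In rising order of the charge on C3 at the transition state: the methylseleno member, -0.23 e; the trifluoroacetyl member, -0.19 e; the trifluoromethyl member, -0.15 e; the methyl member, -0.06 e. Does the barrier go along with the charge on C3?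

Among the four members, in four of the five pairs that differ in both, the lower barrier in electronic energy above the separated molecules at ωB97M-V/def2-TZVP//B3LYP-D3(BJ)/def2-SVP in the gas phase goes with the more negative charge on C3 at the transition state, in the other one with the less negative.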